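How high is the barrier of the step `COC(=O)c1ccc(-[c:4]2[n:6][n:3][cH:9][n:1][n:2]2)cc1.[CH:8]#[CH:5]>>COC(=O)c1ccc([C@:4]23[N:6]=[N:3][C@H:9]([N:1]=[N:2]2)[CH:5]=[CH:8]3)cc1`, and how far does that number differ from one level of theory to another?

Two bonds have to be made, C4-C8 and C9-C5, and none breaks outright in the drawing. The six-membered ring of `COC(=O)c1ccc(-[c:4]2[n:6][n:3][cH:9][n:1][n:2]2)cc1` runs through C4, N6, N3, C9, N1 and N2. C4 carries the benzene ring with its ester group, and C9 carries a hydrogen. These two carbons stand opposite each other in the ring, so the two carbons of `[CH:8]#[CH:5]` can bridge them: C8 bonds to C4 and C5 bonds to C9. The remaining changes can be read from the drawn product. C8-C5 drops to a double bond. C4-N2, C4-N6, N1-C9 and N3-C9 each drop to a single bond. N2-N1 and N6-N3 each rise to a double bond. C4 and C9 are then linked by three bridges of two atoms each: N6 and N3, N2 and N1, C8 and C5.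

The step drawn here, read from left to right, is a Diels-Alder reaction of an azine with an alkyne.

Two questions are open. How high does the saddle point between these two sides lie, and what is the energy of the reaction? The saddle point and the minima on both sides were optimised at B3LYP-D3(BJ)/def2-SVP, and each other level here is a single point on those geometries. Unless the sentence names something else, read every energy as electronic energy at B3LYP-D3(BJ)/def2-SVP in the gas phase and every barrier as measured from the separated molecules. For the step as drawn, the calculation finds a barrier that comes to 14.0 kcal/mol above the separated molecules, in electronic energy at B3LYP-D3(BJ)/def2-SVP in the gas phase. Between its two ends stands a reaction energy of -37.4 kcal/mol between the separate, relaxed molecules of the two sides, in electronic energy at B3LYP-D3(BJ)/def2-SVP in the gas phase.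

What do the same structures give in the other single points? The next one returns a barrier that comes to 19.3 kcal/mol above the separated molecules, in electronic energy at B3LYP/6-31G(d)//B3LYP-D3(BJ)/def2-SVP in the gas phase. From B3LYP-D3(BJ)/def2-SVP to B3LYP/6-31G(d)//B3LYP-D3(BJ)/def2-SVP the barrier, counted from the separated molecules, rises by 5.3 kcal/mol; both barriers are in electronic energy in the gas phase. For the two ends of the step, the same single point yields a reaction energy of -34.0 kcal/mol between the separate, relaxed molecules of the two sides, in electronic energy at B3LYP/6-31G(d)//B3LYP-D3(BJ)/def2-SVP in the gas phase.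

Another single point places the saddle point at a barrier that comes to 15.7 kcal/mol above the separated molecules, in electronic energy at M06-2X/6-311+G(d,p)//B3LYP-D3(BJ)/def2-SVP in the gas phase. From B3LYP-D3(BJ)/def2-SVP to M06-2X/6-311+G(d,p)//B3LYP-D3(BJ)/def2-SVP the barrier, counted from the separated molecules, rises by 1.7 kcal/mol; both barriers are in electronic energy in the gas phase. The two ends of the step are separated by a reaction energy of -37.3 kcal/mol between the separate, relaxed molecules of the two sides, in electronic energy at M06-2X/6-311+G(d,p)//B3LYP-D3(BJ)/def2-SVP in the gas phase.

The single point after it arrives at a barrier that comes to 17.0 kcal/mol above the separated molecules, in electronic energy at M06-2X/def2-TZVP//B3LYP-D3(BJ)/def2-SVP in the gas phase. From B3LYP-D3(BJ)/def2-SVP to M06-2X/def2-TZVP//B3LYP-D3(BJ)/def2-SVP the barrier, counted from the separated molecules, rises by 3.0 kcal/mol; both barriers are in electronic energy in the gas phase. For the ends of the step it returns a reaction energy of -35.8 kcal/mol between the separate, relaxed molecules of the two sides, in electronic energy at M06-2X/def2-TZVP//B3LYP-D3(BJ)/def2-SVP in the gas phase.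

What does the remaining single point give for the same structures? The saddle point now comes out with a barrier that comes to 17.1 kcal/mol above the separated molecules, in electronic energy at ωB97M-V/def2-TZVP//B3LYP-D3(BJ)/def2-SVP in the gas phase. From B3LYP-D3(BJ)/def2-SVP to ωB97M-V/def2-TZVP//B3LYP-D3(BJ)/def2-SVP the barrier, counted from the separated molecules, rises by 3.1 kcal/mol; both barriers are in electronic energy in the gas phase. The ends of the step stand apart by a reaction energy of -38.4 kcal/mol between the separate, relaxed molecules of the two sides, in electronic energy at ωB97M-V/def2-TZVP//B3LYP-D3(BJ)/def2-SVP in the gas phase.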